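`C=[C:9]([CH:2]=O)/[C:3](N)=[CH:1]\C`

Four carbon atoms make up the ring in which the bonds change at the saddle point: C1, C2, C3 and C9. In the starting material `C=[C:9]([CH:2]=O)/[C:3](N)=[CH:1]\C` the aldehyde carbon C2 hangs on C9, and C9 is joined to C3, the carbon that carries the amino group and is double-bonded to C1. In the product `C=[C:9]=[C:3](N)[C@@H:1](C)[CH:2]=O` the aldehyde group has moved across to C1.

Reading the two drawings side by side gives the bookkeeping. C2-C1 forms. C9-C2 breaks. C3-C9 rises to a double bond, which leaves C9 doubly bonded on both sides, and C3-C1 drops to a single bond. C1, with its methyl group, ends up as a stereocentre with four different neighbours.

A formyl group that walks from one carbon to the next-but-one through so small a ring raises plain questions. How high is the barrier? How does the number differ when the same structures are handed to another level? And what does the dispersion term do to it?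

A word on the convention: what follows is electronic energy at B3LYP-D3(BJ)/def2-SVP in the gas phase wherever nothing else is named, with each barrier counted from the minimum at the reactant end of the path. For the step as optimised, the calculation gives a barrier in electronic energy above the minimum at the reactant end of the path at B3LYP-D3(BJ)/def2-SVP in the gas phase that comes to 55.6 kcal/mol. The product end of the path shows a reaction energy of 16.2 kcal/mol in electronic energy between the minima at the two ends of the path at B3LYP-D3(BJ)/def2-SVP in the gas phase.

Next comes the same method with the dispersion term left out, which yields a barrier in electronic energy above the minimum at the reactant end of the path at B3LYP/def2-SVP//B3LYP-D3(BJ)/def2-SVP in the gas phase that comes to 55.2 kcal/mol. As for the correction itself, at B3LYP-D3(BJ)/def2-SVP, in electronic energy, the D3(BJ) dispersion term moves the barrier, counted from the minimum at the reactant end of the path, by 0.4 kcal/mol, which counts as about the same. For the overall change this level has a reaction energy of 15.6 kcal/mol in electronic energy between the minima at the two ends of the path at B3LYP/def2-SVP//B3LYP-D3(BJ)/def2-SVP in the gas phase.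

The remaining level differs in method and in basis set alike. The computed result is a barrier in electronic energy above the minimum at the reactant end of the path at M06-2X/def2-TZVP//B3LYP-D3(BJ)/def2-SVP in the gas phase that comes to 57.5 kcal/mol. Its value for the product side is a reaction energy of 14.6 kcal/mol in electronic energy between the minima at the two ends of the path at M06-2X/def2-TZVP//B3LYP-D3(BJ)/def2-SVP in the gas phase. Set against the level of the geometry, in electronic energy in the gas phase, the change from B3LYP-D3(BJ)/def2-SVP to M06-2X/def2-TZVP//B3LYP-D3(BJ)/def2-SVP raises the barrier, counted from the minimum at the reactant end of the path, by 1.9 kcal/mol.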